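`C[C:1](=[O:7])/[CH:8]=[CH:2]\[O:9][C:5](=O)c1ccoc1>>C/[C:1]([O:7][C:5](=O)c1ccoc1)=[CH:8]/[CH:2]=[O:9]`

`C[C:1](=[O:7])/[CH:8]=[CH:2]\[O:9][CH:5]=O>>C/[C:1]([O:7][CH:5]=O)=[CH:8]/[CH:2]=[O:9]`

One class holds both reactions shown: taken from left to right as drawn, either one is a 1,5-shift of an acyl group between the two oxygens of an enol ester of a 1,3-dicarbonyl compound.

The 3-furyl member and the hydrogen member share one chain of reacting atoms, O7, C1, C8, C2 and O9, and one acyl carbon, C5. On the left-hand side of each reaction stands a methyl ketone with its carbonyl at C1 and O7. Its neighbouring carbons C8 and C2 form a carbon-carbon double bond, and the oxygen O9 on C2 carries the acyl group through C5. On the right-hand side stands an enol ester whose ester oxygen is O7 on C1, and the chain ends in an aldehyde at C2 and O9. The new bond is O7-C5, and O9-C5 is lost. In the chain, C1-C8 rises to a double bond and C2-O9 rises to a double bond, while O7-C1 drops to a single bond and C8-C2 drops to a single bond. The one changed group is the substituent on C5. In the 3-furyl member it is a furan ring, the 3-furyl group, and in the hydrogen member it is a hydrogen atom. On both sides of each reaction this group stands directly on C5, an atom whose bonds change.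

The four reaction energies are electronic energies, computed for the gas phase; for both members the reaction energy is taken between the reactant and the product, each at its lowest located minimum, right-hand side less left-hand side; lower means further towards the negative; at 1.0 kcal/mol or less apart, two reaction energies are too close to call; reactants and products keep the structures optimised at B3LYP-D3(BJ)/def2-SVP, at whichever level their energy is computed.

For the reaction energy at B3LYP/def2-SVP the calculation returns 4.1 kcal/mol for the 3-furyl member and 2.9 kcal/mol for the hydrogen member: a difference of 1.2 kcal/mol, and the hydrogen member lies lower.

At B3LYP-D3(BJ)/def2-SVP the reaction energy of the 3-furyl member is 3.5 kcal/mol and that of the hydrogen member 2.7 kcal/mol; with a difference of 0.8 kcal/mol no lower member is named.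

The difference, the hydrogen member's reaction energy less the 3-furyl member's, is itself a reaction energy: that of a formal exchange, the hydrogen member's reaction run forwards and the 3-furyl member's run backwards.

The 3-furyl member's reaction energy shifts by -0.6 kcal/mol between B3LYP/def2-SVP and B3LYP-D3(BJ)/def2-SVP; the hydrogen member's shifts by -0.2 kcal/mol; the difference between the two changes by 0.4 kcal/mol, from -1.2 kcal/mol to -0.8 kcal/mol.

In this class, where 311 pairs of 235 reactions are counted, a reaction energy shifts by 0.6 kcal/mol in the median, a difference by 0.3 kcal/mol (sizes only); eight in ten differences change by 1.0 kcal/mol at most; a lower member can be named at B3LYP/def2-SVP in 104 pairs: at B3LYP-D3(BJ)/def2-SVP the same member is lower in 61, the other in 2, and the call is too close in 41; that count includes this pair.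

On a further pair from this class, estimate the difference at B3LYP-D3(BJ)/def2-SVP by the one at B3LYP/def2-SVP; eight times out of ten the two lie within 1.0 kcal/mol; the lower member stays the lower in 61 of 104 pairs that can be ranked; one reaction energy alone shifts by 0.6 kcal/mol in the median, at least double the 0.3 kcal/mol of a difference; agreement between the two settings is counted; the accuracy of either level is a separate matter.

For this pair the rule is off by 0.4 kcal/mol, a miss within the 1.0 kcal/mol that covers eight pairs in ten; the ranking that can be given at B3LYP/def2-SVP, with the hydrogen member lower, is too close to call at B3LYP-D3(BJ)/def2-SVP.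

How often such an estimate holds was counted on some computed cases of the class; for further cases it may hold less often.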